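Start with what the drawing allows and nothing beyond it. `C/[N:5]=[N+:3](\C)[N-:9]C(C)=O` is a chain of three nitrogens. N9 at one end has a formal negative charge and an acetyl group, N3 in the middle has a formal positive charge and a methyl group, and N5 at the other end has a methyl group and a double bond to N3. The other molecule, the alkyne `C[C:6]#[C:7]CC`, has a triple bond between C6, which bears a methyl group, and C7, which bears an ethyl group.

What must be settled before any energy is asked for? Which nitrogen end meets which carbon end, and which groups each pairing leaves as neighbours. There are two pairings. On path 1, N5-C6 and N9-C7 form, and the ring closes to `CC[C:7]1=[C:6](C)[N:5](C)[N:3](C)[N:9]1C(C)=O`. On path 2, N5-C7 and N9-C6 form, and the ring closes to `CC[C:7]1=[C:6](C)[N:9](C(C)=O)[N:3](C)[N:5]1C`. Each ring has five atoms, three nitrogens and two carbons, and on both paths N5-N3 drops to a single bond and C6-C7 to a double bond. Path 1 joins the acetyl-bearing nitrogen to the ethyl-bearing carbon and the methyl-bearing N5 to the methyl-bearing carbon. Path 2 crosses these partners over.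

Can the structures alone separate the two? The forecaster reasoned that methyl and ethyl would polarize the triple bond only marginally. It thought that the two alkyne carbons would offer no electronic preference for either orientation. It judged that the choice would come down to the size of the groups at the new bonds. It reasoned that path 1 would force the acetyl and ethyl groups into close contact, and that path 2 would give each new bond one small partner. The forecaster expected that path 2 would have the lower barrier.

Now the barriers. What follows is electronic energy at ωB97M-V/def2-TZVP on geometries from B3LYP-D3(BJ)/def2-SVP in the gas phase wherever nothing else is named, with each barrier counted from the separated molecules. The blind forecast that path 2 would have the lower barrier does not hold: the barrier in electronic energy above the separated molecules at ωB97M-V/def2-TZVP//B3LYP-D3(BJ)/def2-SVP in the gas phase on path 1, 12.9 kcal/mol, and that on path 2, 12.7 kcal/mol, are about the same.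

What do the two saddle points look like, then? The bond orders are of Wiberg's kind, in the IAO basis, at B3LYP-D3(BJ)/def2-SVP. Take path 1: N5-C6 at the transition state of path 1, 2.19 Å, and N9-C7, 2.21 Å, are about the same. How far has each forming bond come there? N5-C6 and N9-C7 are about equally far along at the transition state of path 1. Path 2 comes next: N9-C6 at the transition state of path 2, 2.22 Å, is longer than N5-C7, 2.17 Å. Does that difference in length mean uneven progress between the two forming bonds? N5-C7 and N9-C6 are about equally far along at the transition state of path 2. And where along the reaction path do the two saddle points stand? The transition state is early in both paths.

How wide is the gap between the barriers? The barrier in electronic energy above the separated molecules at ωB97M-V/def2-TZVP//B3LYP-D3(BJ)/def2-SVP in the gas phase of path 2 and that of path 1 lie 0.2 kcal/mol apart, which counts as about the same. Can a gap of that size name a path? Path 2 and path 1 lie too close to name a winner.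

What can still be asked of the two transition states, set side by side? The two paths are about the same in the mean share of their change in bond order that the two forming bonds have made and the synchronicity, all at the transition state.

What of the end points, the two closed rings? The reaction energy in electronic energy between the separate, relaxed molecules of the two sides at ωB97M-V/def2-TZVP//B3LYP-D3(BJ)/def2-SVP in the gas phase on path 1, -65.3 kcal/mol, is lower than that on path 2, -59.6 kcal/mol.

One last check remains, with the energies from the method that supplied the geometries. The barrier in electronic energy above the separated molecules at B3LYP-D3(BJ)/def2-SVP in the gas phase on path 1, 6.5 kcal/mol, and that on path 2, 6.4 kcal/mol, are about the same.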